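`FC(F)(F)[C:8]([CH:5]=[CH2:7])=[CH2:6].C[C:3]([N+](=O)[O-])=[CH2:1]`

Six atoms, C1, C3, C5, C6, C7 and C8, make up the ring in which the bonds change in the reaction `FC(F)(F)[C:8]([CH:5]=[CH2:7])=[CH2:6].C[C:3]([N+](=O)[O-])=[CH2:1]>>C[C@:3]1([N+](=O)[O-])[CH2:7][CH:5]=[C:8](C(F)(F)F)[CH2:6][CH2:1]1`. Four of these atoms belong to the first molecule, an open-chain diene with C6 and C7 as its methylene ends and C8 and C5 as its two inner carbons. C8 carries the trifluoromethyl group, and C5 carries one hydrogen. The other two atoms belong to the second molecule, an alkene with C1 as its methylene end and C3 as its substituted carbon. C3 carries a methyl group and a nitro group. The transition state is endo, with the nitro group as the reference group. Two new bonds close the ring: C7-C3 forms between a methylene end of the diene and the substituted carbon of the alkene, and C6-C1 forms between the two remaining methylene ends. C7-C5 drops to a single bond, C8-C6 drops to a single bond, C3-C1 drops to a single bond, and C5-C8 rises to a double bond. The product holds a new carbon ring of six atoms. In it, C3 is a stereocentre, and C8 bears the trifluoromethyl group at the ring's double bond, across the ring from C3.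

We have computed 42 reactions of this reaction's class ourselves and counted them into a card (a summary in numbers, counted over reactions of one class); as drawn, each of them is a Diels-Alder reaction; all of them pair a 2-substituted open-chain diene with a 1,1-disubstituted alkene; where a reaction has more than one path, the card counts the one that puts the dienophile's carbonyl, cyano or nitro group endo (under the diene, towards its two inner carbons) and places the carbon that bears it 1,4 to the diene's substituted carbon on the new ring. The setting: electronic energy, ωB97M-V/def2-TZVP//B3LYP-D3(BJ)/def2-SVP, the gas phase; a barrier is measured from the separated molecules. The card's median barrier is 16.1 kcal/mol, and eight of ten of its barriers lie between 12.9 kcal/mol and 18.7 kcal/mol. On its own members, one left out at a time, the card's estimate errs by 1.8 kcal/mol on the mean and stays within two kcal/mol for 60% of them. The card's estimate for this reaction, made without it, comes to 16.1 kcal/mol. For this reaction the calculation gives a barrier of 16.6 kcal/mol. This barrier lies inside the span in which eight of ten of the card's barriers lie. Estimate and calculation lie 0.5 kcal/mol apart, the estimate too low; on the mean the card errs by 1.8 kcal/mol, so this miss is the smaller. At the saddle point, eight of ten of the card's reactions show C7-C3 at 2.52 Å to 2.87 Å; estimate 2.70 Å, calculation 2.51 Å; eight of ten of the card's reactions show C6-C1 at 1.97 Å to 2.08 Å; estimate 2.02 Å, calculation 2.11 Å. C7-C3 is the longer of the two forming bonds in the card's estimate and in the calculation alike.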